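The bonds to break in `C[n:1]1[n:3][n:5][c:6](-c2ccc(-c3ccoc3)cc2)[n:8]1>>C[N-:1][N+:8]#[C:6]c1ccc(-c2ccoc2)cc1.[N:3]#[N:5]` are C6-N5 and N1-N3, and no bond between atoms not already joined has to be made. As drawn, from left to right, this step is a loss of dinitrogen from a 2-substituted tetrazole to a nitrile imine. The reactant is built on a five-membered ring of four nitrogens and one carbon. Its atoms run N1, N3, N5, C6, N8, and N8 closes the ring back onto N1. N1 carries a methyl group. C6 is the one ring carbon, and it carries a benzene ring; para to C6, that benzene ring bears a furan, joined through a beta carbon of the furan. N3, N5 and N8 have no substituent. With C6-N5 and N1-N3 broken, the neighbouring atoms N3 and N5 are cut out of the ring as a molecule of dinitrogen, drawn with a triple bond between them. What is left of the ring is an open chain of three atoms, N1, N8 and C6. At one end of the chain, N1 is drawn with the methyl group and a formal negative charge. N8, in the middle, is drawn with a formal positive charge. At the other end, C6 is drawn with a triple bond to N8 and a single bond to the benzene ring. The two formal charges cancel, and the neutral reactant gives a neutral organic product. All barriers rest on electronic energies from B3LYP-D3(BJ)/def2-SVP; the geometries are those optimised in the gas phase, and a solvent model enters by single-point energies on them; a barrier is counted from the reactant at its lowest located minimum. For this step the calculation gives a barrier of 47.2 kcal/mol in a conductor-like polarizable continuum model of acetonitrile and of 48.3 kcal/mol in the SMD (solvation model based on density) continuum model of acetonitrile, a shift of +1.1 kcal/mol with the change of model. Looking at all 274 counted steps of this class, eight of ten shifts lie from +0.7 kcal/mol to +1.3 kcal/mol, around a median of +1.1 kcal/mol; this step, itself counted, lies within that span. If a further step of this class is in question, to get the barrier in the SMD model of acetonitrile, add 1.1 kcal/mol to the one in the conductor-like model of acetonitrile, the margin being 0.4 kcal/mol, the span's greatest distance from the median; what the margin covers is the shift's spread among the counted steps, not a model's error. For the step at hand, 47.2 kcal/mol plus 1.1 kcal/mol gives 48.3 kcal/mol, the very value computed in the SMD model of acetonitrile, to the tenth; without the 1.1 kcal/mol of the rule the gap is 1.1 kcal/mol.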